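`C/[N:2]=[N+:9](\C)[N-:4]C(=O)C(F)(F)F.Cl[C:3]#[CH:5]`

Question: what does replacing the propyl group on N4 with a trifluoroacetyl group do to the barrier and the transition state when a chain of three nitrogens closes a ring onto chloroacetylene?

Answer: in `C/[N:2]=[N+:9](\C)[N-:4]C(=O)C(F)(F)F.Cl[C:3]#[CH:5]>>C[N:2]1[N:9](C)[N:4](C(=O)C(F)(F)F)[C:3](Cl)=[CH:5]1` the chain runs N2, N9, N4. N2 and N9 each carry a methyl group, N9 bears the formal positive charge, and N4 bears the formal negative charge and the trifluoroacetyl group. The alkyne has chlorine on C3 and hydrogen on C5. In `CCC[N-:4]/[N+:9](C)=[N:2]/C.Cl[C:3]#[CH:5]>>CCC[N:4]1[N:9](C)[N:2](C)[CH:5]=[C:3]1Cl` all of this stays the same apart from the propyl group on N4. Two bonds form, N2-C5 and N4-C3, and they close a five-membered ring. The varied group therefore sits directly on an atom that gains a bond.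

From the structures one would expect the filled orbital of the chain, concentrated on N4, to push into the empty orbital of the alkyne. The forecaster reasoned that a propyl group would leave the negative charge localized on N4. It reasoned that the trifluoroacetyl group would take up that charge by conjugation and weaken the interaction with the alkyne. The forecaster argued that this conjugation would be partly given up as N4 bends toward C3. The forecaster concluded that the propyl member would have the lower barrier, and it guessed the size of the gap.

Energies are given in electronic energy at ωB97M-V/def2-TZVP//B3LYP-D3(BJ)/def2-SVP in the gas phase, unless something else is named, and a barrier is counted from the separated molecules. The blind forecast that the propyl member would have the lower barrier does not hold: the barrier in electronic energy above the separated molecules at ωB97M-V/def2-TZVP//B3LYP-D3(BJ)/def2-SVP in the gas phase for the propyl member, 17.3 kcal/mol, is higher than that for the trifluoroacetyl member, 13.9 kcal/mol. The size of the effect: the blind forecast of 5.0 kcal/mol for the gap by which the propyl member would lie below the other, both barriers taken in electronic energy above the separated molecules at ωB97M-V/def2-TZVP//B3LYP-D3(BJ)/def2-SVP in the gas phase, came out 8.4 kcal/mol too large. In the calculation, the barrier in electronic energy above the separated molecules at ωB97M-V/def2-TZVP//B3LYP-D3(BJ)/def2-SVP in the gas phase of the propyl member lies 3.4 kcal/mol above that of the trifluoroacetyl member. For comparison, the barrier in electronic energy above the separated molecules at B3LYP-D3(BJ)/def2-SVP in the gas phase for the trifluoroacetyl member, 8.3 kcal/mol, is lower than that for the propyl member, 13.3 kcal/mol.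

Now the transition states. Charges are IAO charges and bond orders are Wiberg bond orders in the IAO basis, at B3LYP-D3(BJ)/def2-SVP. The group stands on N4. The next bond to ask about is N4-C3. Here N4-C3 at the transition state of the propyl member, 2.22 Å, is shorter than that bond at the transition state of the trifluoroacetyl member, 2.27 Å. At the other end of the chain, N2-C5 at the transition state of the trifluoroacetyl member, 2.10 Å, is shorter than that bond at the transition state of the propyl member, 2.15 Å. How evenly do the two bonds change in the propyl member? N2-C5 and N4-C3 are about equally far along at the transition state of the propyl member. And where on the path does the saddle point sit? The transition state is early in both members. Where does the step end? The ring products give the answer: the reaction energy in electronic energy between the separate, relaxed molecules of the two sides at ωB97M-V/def2-TZVP//B3LYP-D3(BJ)/def2-SVP in the gas phase for the propyl member, -60.4 kcal/mol, is higher than that for the trifluoroacetyl member, -63.2 kcal/mol.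

Charges at the transition state come last. The two members are about the same in the charge on N4 and the charge on C5, all at the transition state. On the alkyne carbon that meets N4, the charge on C3 at the transition state of the trifluoroacetyl member, -0.09 e, is more positive than that at the transition state of the propyl member, -0.13 e. At the methyl-bearing end of the chain, the charge on N2 at the transition state of the propyl member, -0.24 e, is more negative than that at the transition state of the trifluoroacetyl member, -0.18 e.

Does the charge on N2 go along with the barrier here?

In this pair the lower barrier in electronic energy above the separated molecules at ωB97M-V/def2-TZVP//B3LYP-D3(BJ)/def2-SVP in the gas phase goes with the less negative charge on N2 at the transition state.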